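A: One reactant, `[H]/N=C\OC(=O)O`, and two channels. Channel 1 is drawn as `[H]/N=[CH:7]\[O:4][C:8](=O)O>>O=[CH:8]O.N=[C:7]=[O:4]`, and channel 2 as `[H]/N=[CH:7]\[O:4][C:8](=O)[OH:9]>>O=[C:8]=[O:4].[H]/N=[CH:7]\[OH:9]`.

B: What do the two have in common, and where do they part?

A: In the reactant O4 links C7 and C8, and these two carbons are not bonded to each other. C7 also carries the nitrogen and the hydrogen H7, while C8 also carries a doubly bonded oxygen and the hydroxyl oxygen O9. In each channel one bond forms and two break. They part over what goes from one carbon to the other, and over which carbon keeps O4.

B: Take channel 1.

A: H7 is bonded to C7 in the reactant and to C8 in the product. C8-H7 forms, C7-H7 breaks, and C8-O4 breaks. C7-O4 rises to a double bond. The product side is `O=CO` and `N=C=O`.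

B: And channel 2?

A: O9 is bonded to C8 in the reactant and to C7 in the product. C7-O9 forms, C7-O4 breaks, and C8-O9 breaks. C8-O4 rises to a double bond. The product side is `O=C=O` and `[H]/N=C\O`.

B: What do the two saddle points look like, and how high is each barrier?

A: In channel 1 the ring of four atoms holds H7, C7, O4 and C8. The optimised saddle point has lengths of 1.40 Å for C8-H7 and 1.34 Å for C7-H7 and 1.82 Å for C8-O4 at the transition state of channel 1. In channel 2 the ring of four atoms holds C7, O4, C8 and O9, and the saddle point has lengths of 1.86 Å for C7-O9 and 2.02 Å for C7-O4 and 1.57 Å for C8-O9 at the transition state of channel 2. For what comes next, bond orders are Wiberg bond orders in the IAO basis, at B3LYP-D3(BJ)/def2-SVP on the data set's geometries.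

B: How far has each bond come in channel 1?

A: C8-H7 has made 41% of its change in bond order at the transition state of channel 1, C7-H7 has made 51% of its change in bond order, and C8-O4 has made 61% of its change in bond order.

B: In channel 2?

A: C7-O9 has made 37% of its change in bond order at the transition state of channel 2, C7-O4 has made 73% of its change in bond order, and C8-O9 has made 40% of its change in bond order.

B: Now the barriers.

A: For the energies, barriers are counted from the reactant as the data set optimised it on its own; unless something else is named they are given in electronic energy, in the gas phase, at B3LYP-D3/TZVP. The energies are the RGD1 data set's own, at B3LYP-D3/TZVP; the set assigned each saddle point to its reaction with a trained classifier and reports no path followed from any of them at a DFT level; bond orders and charges are ours, at B3LYP-D3(BJ)/def2-SVP on the data set's geometries On the two channels told, going from channel 1 to channel 2 lowers the barrier in electronic energy at B3LYP-D3/TZVP in the gas phase (above the reactant as the data set optimised it on its own) by 27.4 kcal/mol, from 74.6 kcal/mol to 47.2 kcal/mol.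

B: Which channel does the reaction take?

A: No winner is named among these channels: the data set holds further channels from this reactant that are not told here.

B: What sets the two saddle points apart? Of the two bonds at C8 in channel 1, which has come further?

A: At the transition state of channel 1, C8-O4 is further along than C8-H7. In lengths, C8-H7 at the transition state of channel 1, 1.40 Å, is longer than C7-H7, 1.34 Å.

B: And which bond has come furthest in channel 2?

A: At the transition state of channel 2, C7-O9 is less advanced than C7-O4, and at the transition state of channel 2, C8-O9 is less advanced than C7-O4. In lengths, C7-O9 at the transition state of channel 2, 1.86 Å, is shorter than C7-O4, 2.02 Å, and C7-O4 at the transition state of channel 2, 2.02 Å, is longer than C8-O9, 1.57 Å.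

B: Where does each saddle point stand between its two sides?

A: In the calculation, the transition state is central in both channels.

B: And the product sides, how do they compare?

A: On those two, the reaction energy in electronic energy at B3LYP-D3/TZVP in the gas phase (between the molecules of the two sides, each as the data set optimised it on its own) on channel 2, -9.8 kcal/mol, is lower than that on channel 1, -0.1 kcal/mol.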